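How far apart do two kinds of calculation put the barrier of this step, and what should I allow for on the next step of its class?

Look at the two ends of the chain in `F/[CH:11]=[CH:7]/[CH:10]=[CH:4]\[CH:8]=[CH:5]/[CH2:9]c1ccccc1>>F[CH2:11]\[CH:7]=[CH:10]/[CH:4]=[CH:8]\[CH:5]=[CH:9]/c1ccccc1`: a fluorine sits on C11, and a phenyl group sits on C9. The step drawn here, read from left to right, is a [1,7]-sigmatropic hydrogen shift.

Let us take it slowly. The reactant `F/[CH:11]=[CH:7]/[CH:10]=[CH:4]\[CH:8]=[CH:5]/[CH2:9]c1ccccc1` is an open chain of seven carbons, running C11, C7, C10, C4, C8, C5, C9, with a phenyl ring of six carbons attached at its end. Double and single bonds alternate along it: C11-C7, C10-C4 and C8-C5 are double, and C7-C10, C4-C8 and C5-C9 are single. C11 bears fluorine and one hydrogen. C9 bears two hydrogens, one of them H9, besides the phenyl group. The five carbons between them bear one hydrogen each.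

H9 leaves C9 and arrives at C11, the opposite end of the chain: the C9-H9 bond breaks and the C11-H9 bond forms. Every carbon-carbon bond of the chain changes as well. C5-C9, C4-C8 and C7-C10 each rise to a double bond; C7-C11, C4-C10 and C5-C8 each drop to a single bond. The carbon-fluorine bond and the phenyl ring stand unchanged in the drawing.

In the product `F[CH2:11]\[CH:7]=[CH:10]/[CH:4]=[CH:8]\[CH:5]=[CH:9]/c1ccccc1`, C11 is a saturated carbon bearing fluorine and two hydrogens, the former H9 among them, and C9 bears one hydrogen and the phenyl group, now on a double bond.

Both barriers are electronic energies in the gas phase, counted from the reactant at its lowest located minimum, on geometries from B3LYP-D3(BJ)/def2-SVP.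

This step's barrier is 21.7 kcal/mol at B3LYP-D3(BJ)/def2-SVP and 24.2 kcal/mol at B3LYP-D3(BJ)/def2-TZVP: it moves by +2.5 kcal/mol.

The class's own record, 151 steps computed alike: a median move of +2.1 kcal/mol, eight of ten from +1.8 kcal/mol to +2.7 kcal/mol: this step lies inside that span.

For a next step of this class computed alike: add the class's median to the barrier at B3LYP-D3(BJ)/def2-SVP and allow for 0.6 kcal/mol: so near the sum came to the barrier at B3LYP-D3(BJ)/def2-TZVP in eight of ten or more of these steps.

For this step the sum is 23.8 kcal/mol and the barrier at B3LYP-D3(BJ)/def2-TZVP 24.2 kcal/mol: 0.4 kcal/mol apart, within the allowance.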